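At the reactant end of the path, before any bond has started to change, stand the two molecules of this reaction: `C[C:8](C)=[N+:7]=[N-:3].FC(F)(F)[N:1]=[CH2:9]>>C[C:8]1(C)[N:7]=[N:3][N:1](C(F)(F)F)[CH2:9]1`. As drawn, from left to right, this step is a 1,3-dipolar cycloaddition of a diazo compound to an imine. In the diazo compound `C[C:8](C)=[N+:7]=[N-:3]` the reacting atoms form a chain, C8, N7 and N3, joined by two double bonds. C8 is a carbon atom that carries two methyl groups, and these are its only substituents. N7 stands in the middle of the chain with a formal positive charge, and N3 stands at its end with a formal negative charge and no further neighbour. In the imine `FC(F)(F)[N:1]=[CH2:9]` the reacting atoms are N1 and C9, joined by a double bond. C9 is a methylene end: it carries two hydrogen atoms and no other group. N1 carries the trifluoromethyl group, whose carbon atom bears three fluorine atoms and stands next to the reacting nitrogen. The imine has no formal charges.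

Two new bonds join the molecules. C8-C9 forms between the substituted carbon of the diazo compound and the methylene end of the imine. N3-N1 forms between the end nitrogen of the chain and the imine nitrogen. C8-N7 drops to a single bond, and C9-N1 drops to a single bond. N7 and N3 are drawn with a double bond on both sides of the arrow, and their formal charges are absent from the product. Every pair of atoms bonded in the reactants stays bonded in the product: as drawn, nothing breaks.

The product `C[C:8]1(C)[N:7]=[N:3][N:1](C(F)(F)F)[CH2:9]1` is a five-membered ring that runs from C8 through N7, N3, N1 and C9 back to C8. In it C8 has four neighbours: the two methyl groups, N7 and C9. N1 has three: N3, C9 and the trifluoromethyl group. C9 carries its two hydrogen atoms and lies between the two substituted ring atoms, C8 and N1. At the saddle point the reacting atoms, C8, N7, N3, N1 and C9, form a ring of five atoms.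

Counted from the complex of the two partners, the energies are electronic, at B3LYP-D3(BJ)/def2-SVP in the gas phase; how far a bond has come is measured by the share made of its change in Wiberg bond order from end to end of the path. This step's barrier is 6.5 kcal/mol and its reaction energy -24.8 kcal/mol. At the saddle point C8-C9 measures 2.04 Å (bond order 0.46) and N3-N1 measures 2.39 Å (bond order 0.20). 31%: so far, on the mean, the two forming bonds have come at the saddle point; over 53 steps of the class, computed alike, the median is 37%, and the middle eight tenths run from 33% to 41%: this step lies under the lower end of that span. Up to a reaction energy of -14.6 kcal/mol, their median, these steps make up the more downhill half, with saddle points at a median of 34%; the other half at 40%: in this class the bonds have come less far at the saddle points of the more downhill steps; this step is of the more downhill half. Taken class by class, 154 classes computed alike: the classes' saddle points lie at a median of 26% in the third with the most downhill median reaction energies (-108.0 kcal/mol to -35.0 kcal/mol), 39% in the middle third, 51% in the third at the uphill end (-10.0 kcal/mol to +38.3 kcal/mol); this step's class, at -14.6 kcal/mol, belongs to the middle third; for related steps textbooks know this direction, the more downhill the earlier the saddle point, as the Hammond postulate. In 60 of every 100 steps of this step's class the bond that stands in C8-C9's place is further along at the saddle point than the one in N3-N1's, in 0 the other way round; in 40 the two are level or no call can be made; in this step C8-C9 is the further along. In this step's class the bonds have come within 4 points of the class's median in eight of ten or more of the steps: so much to allow for on a next step of the class; less far the more downhill that next step is.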